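`C[C:9]([C:1]#N)=[C:8](N)[NH2:6]`

A: Four atoms make up the ring in which the bonds change at the saddle point: C1, C9, C8 and N6. The reactant is `C[C:9]([C:1]#N)=[C:8](N)[NH2:6]`. C9 carries a methyl group and the cyano carbon C1, and C8 carries two amino groups, one of them with N6.

B: And what leaves that ring?

A: Two fragments, `C[C:9]#[C:8]N` and `N#[C:1][NH2:6]`. N6-C1 forms. C9-C1 breaks and C8-N6 breaks. The amino nitrogen N6 ends up on the cyano carbon, and the C8-C9 unit, drawn as a double bond in the reactant, is drawn as a triple bond in the first fragment.

B: So one molecule goes to two, through a ring of four reacting atoms. How high is the barrier, and how much does the number move when the level of theory changes?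

A: The convention comes before any energy: unless something else is named, an energy here is an electronic energy at B3LYP-D3(BJ)/def2-SVP in the gas phase, and a barrier is counted from the minimum at the reactant end of the path. The saddle point and the minima on both sides were optimised there, and every other level is a single point on those geometries.

B: Then give me the geometry's own level.

A: The calculation gives a 93.6 kcal/mol barrier in electronic energy above the minimum at the reactant end of the path at B3LYP-D3(BJ)/def2-SVP in the gas phase.

B: What does the same functional give when the dispersion term is left out?

A: It gives a 93.2 kcal/mol barrier in electronic energy above the minimum at the reactant end of the path at B3LYP/def2-SVP//B3LYP-D3(BJ)/def2-SVP in the gas phase.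

B: And the two other functionals, each with its own basis set?

A: The one calculation gives a 99.6 kcal/mol barrier in electronic energy above the minimum at the reactant end of the path at M06-2X/def2-TZVP//B3LYP-D3(BJ)/def2-SVP in the gas phase. The other gives a 97.6 kcal/mol barrier in electronic energy above the minimum at the reactant end of the path at ωB97M-V/def2-TZVP//B3LYP-D3(BJ)/def2-SVP in the gas phase.

B: Now the reaction energies, in the same order of levels.

A: For the geometry's own level the calculation gives a reaction energy of 52.6 kcal/mol in electronic energy between the minima at the two ends of the path at B3LYP-D3(BJ)/def2-SVP in the gas phase. Next comes a reaction energy of 50.2 kcal/mol in electronic energy between the minima at the two ends of the path at B3LYP/def2-SVP//B3LYP-D3(BJ)/def2-SVP in the gas phase. The remaining two single points give a reaction energy of 49.0 kcal/mol in electronic energy between the minima at the two ends of the path at M06-2X/def2-TZVP//B3LYP-D3(BJ)/def2-SVP in the gas phase and a reaction energy of 51.0 kcal/mol in electronic energy between the minima at the two ends of the path at ωB97M-V/def2-TZVP//B3LYP-D3(BJ)/def2-SVP in the gas phase.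

B: Back to the barrier. What does the dispersion term do to it?

A: According to the calculation, at B3LYP-D3(BJ)/def2-SVP, in electronic energy, the D3(BJ) dispersion term moves the barrier, counted from the minimum at the reactant end of the path, by 0.4 kcal/mol, which counts as about the same.

B: And the shifts against the geometry's own level?

A: For the one functional, going from B3LYP-D3(BJ)/def2-SVP to M06-2X/def2-TZVP//B3LYP-D3(BJ)/def2-SVP, in electronic energy in the gas phase, raises the barrier, counted from the minimum at the reactant end of the path, by 6.0 kcal/mol. For the other, going from B3LYP-D3(BJ)/def2-SVP to ωB97M-V/def2-TZVP//B3LYP-D3(BJ)/def2-SVP, in electronic energy in the gas phase, raises the barrier, counted from the minimum at the reactant end of the path, by 4.0 kcal/mol.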